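What could the forecaster see, and what could it not? It could see the structures and the bonds that change, along with the level and the medium; it could see no number of any calculation. The step as drawn is `C=CC[N+:1](=[CH2:8])[O-:9].CO/[CH:5]=[CH:6]/C#N>>C=CC[N:1]1[CH2:8][C@@H:5](OC)[C@H:6](C#N)[O:9]1`. The step drawn here, read from left to right, is a 1,3-dipolar cycloaddition of a nitrone to an alkene. Partner A is `C=CC[N+:1](=[CH2:8])[O-:9]`, which bears N1, C8 and O9, and partner B is `CO/[CH:5]=[CH:6]/C#N`, which bears C5 and C6.

What do the drawings settle on their own? In partner A, N1 carries a formal positive charge and is doubly bonded to C8, and O9 carries a formal negative charge. In partner B, C5 bears a methoxy group, C6 bears a cyano group, and a double bond joins the two. Two bonds form, C8-C5 and O9-C6, and they close a ring of five atoms. C8-N1 drops to a single bond, and C5-C6 drops to a single bond as well. The drawings leave two questions open: how the new bonds share the work, and how high the climb is.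

The forecaster reasoned that the cyano group would pull electron density out of the alkene. It expected C5, the carbon remote from that group, to be the electrophilic site. The forecaster mistook C8 for the nucleophilic end of the dipole, which in a nitrone is the oxygen, and so expected C8 to engage C5 first. The forecaster argued that the methoxy group on C5 would work against that activation. The forecaster judged that the unsubstituted nitrone carbon would keep the addition facile. The forecaster inferred a figure for the barrier from these opposing influences. It expected C8-C5 to be the shorter forming bond at the transition state and O9-C6 to be the longer one. The forecaster pictured a transition state sitting roughly midway along the path.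

What has to be known before any length means anything? There has to be a saddle point between the two sides. The calculation locates one with a single imaginary frequency of 501i cm-1, and the path has a single stage.

How long is the carbon-carbon contact there? The optimised structure has C8-C5 measuring 1.95 Å at the transition state. The forecast of 2.12 Å for C8-C5 was 0.17 Å too long. And the contact between oxygen and carbon? At that same point the path shows O9-C6 measuring 2.22 Å. The forecast of 2.40 Å for O9-C6 was 0.18 Å too long. Where do these two bonds end up? The path closes with C8-C5 measuring 1.55 Å at the product end of the path and O9-C6 measuring 1.43 Å.

How far has each bond come at the saddle point? Bond orders are Wiberg bond orders in the IAO basis and charges are IAO charges, at B3LYP-D3(BJ)/def2-SVP. The optimised saddle point carries C8-C5 with a bond order of 0.53 at the transition state and O9-C6 with a bond order of 0.30. And the bonds already present in the partners? Here stand C8-N1 with a bond order of 1.27, C5-C6 with a bond order of 1.31 and N1-O9 with a bond order of 1.29. Measured as progress, C8-C5 has made 56% of its change in bond order, while O9-C6 has made 31% of its change in bond order. At the transition state, C8-C5 is further along than O9-C6, and the two forming bonds give a synchronicity of 0.71 at the transition state. What does the motion across the saddle point add? Of the stretching of the two forming bonds in the imaginary mode, C8-C5 makes up 84%. The two forming bonds have made 43% of their change in bond order on average at the transition state. The blind forecast that the transition state would be central holds: this is a central transition state.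

That leaves the energy, and a convention has to be named for it. The level is M06-2X/def2-TZVP//B3LYP-D3(BJ)/def2-SVP in the gas phase, the energies are given in electronic energy and a barrier is counted from the separated molecules, unless something else is named. Where do the two sides of the step stand relative to each other? The step has a -23.9 kcal/mol reaction energy in electronic energy between the separate, relaxed molecules of the two sides at M06-2X/def2-TZVP//B3LYP-D3(BJ)/def2-SVP in the gas phase. What does it cost to bring the partners into shape? The calculation assigns 18.5 kcal/mol of electronic energy to distort partner A into its transition-state shape at B3LYP-D3(BJ)/def2-SVP in the gas phase. Next comes 15.7 kcal/mol of electronic energy to distort partner B into its transition-state shape at B3LYP-D3(BJ)/def2-SVP in the gas phase. Against those costs stands an electronic interaction energy of -22.4 kcal/mol between the two distorted partners at the transition state at B3LYP-D3(BJ)/def2-SVP in the gas phase. How high, then, is the barrier? Level after level on the same structures (the saddle point and the minima on both sides, from B3LYP-D3(BJ)/def2-SVP), the barrier in electronic energy above the separated molecules in the gas phase reads 11.9 kcal/mol at B3LYP-D3(BJ)/def2-SVP, 10.9 kcal/mol at B3LYP-D3(BJ)/6-31G(d), 10.0 kcal/mol at PBE0-D3(BJ)/def2-SVP, 18.7 kcal/mol at ωB97M-V/def2-TZVP and 19.6 kcal/mol at M06-2X/def2-TZVP. The blind forecast of 14.5 kcal/mol for the barrier in electronic energy above the separated molecules at M06-2X/def2-TZVP//B3LYP-D3(BJ)/def2-SVP in the gas phase was 5.1 kcal/mol too low.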